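The forecaster thought first of the two charges that the substrate carried on atoms bound to one carbon. The reaction as drawn is `O[C@H]([C@H](C=O)[NH2+:11][C@@:6](Oc1ccccc1)([O-:2])OC(C)(C)C)[C@@H]([C@H](O)COS(O)(=O)=O)O.c1cc[c:5](=[O:9])[nH:10]c1>>O=C[C@H]([NH:11][C@@:6](Oc1ccccc1)([OH:2])OC(C)(C)C)[C@H]([C@H](O)[C@@H](COS(O)(=O)=O)O)O.[n:10]1[c:5](cccc1)[OH:9]`. The change drawn is a proton relay by way of 2-pyridone that turns a zwitterionic tetrahedral adduct into the neutral one.

On the left, C6 bears the tert-butoxy group, the phenoxy group, O2 with its formal negative charge, and N11 with its formal positive charge. N11 also carries H11 and a chain that bears an aldehyde group, three hydroxyl groups and a sulfate group. In the pyridone, H10 sits on the ring nitrogen N10, and O9 is doubly bonded to C5, the ring carbon next to N10. On the right, the former H10 sits on O2 and the former H11 on O9, both formal charges are gone, and the ring bears a hydroxyl group on C5. Two bonds form, O2-H10 and H11-O9, and two break, N11-H11 and N10-H10.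

The forecaster reasoned that in the gas phase nothing would stabilise those separated charges apart from weak contacts to the pyridone and nearby hydroxyl groups. The forecaster judged the alkoxide extremely basic and the ammonium strongly acidic. The forecaster argued that removing both charges would supply a large driving force, and it thought the pyridone's change of tautomer would cost little in the gas phase. The forecaster concluded that a barrier would exist only because the substrate would sit in a shallow well. The forecaster judged the alkoxide the strongest driver, so H10 should be substantially attached to O2 at the transition state. The forecaster reasoned that O9 would become a good base only once N10 had lost its hydrogen, so H11 should be closer to N11 or roughly shared. A longer forming bond to O9 would be the result, in the forecaster's view.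

The neural network potential OrbMol v2 provided the structures and energies. For the energies, the zero is the path's first minimum, with gas-phase electronic energy; at the start of the path the molecules form one complex. The step as a whole comes with a -3.1 kcal/mol reaction energy, between the path's two minima, the products lying together as one complex. Forward, the step has a barrier of 8.4 kcal/mol. The blind forecast of 2.0 kcal/mol for the barrier ended up 6.4 kcal/mol too low. The barrier is counted from one arrangement and conformer of the partners, and a lower one is not ruled out.

On the geometry, the computation returns N11-H11 at 1.04 Å in the path's first minimum and N10-H10 at 1.04 Å at the path's reactant end. N10-H10 in the transition structure, 1.12 Å, is shorter than N11-H11, 1.33 Å. GFN2-xTB supplied the bond orders, of Wiberg's kind. The two bonds to nitrogen show a bond order of 0.40 for N11-H11 in the transition structure and a bond order of 0.64 for N10-H10. The bonds among the heavy atoms of the relay show a bond order of 1.21 for C6-O2, a bond order of 0.83 for N11-C6 and a bond order of 1.31 for O9-C5. The two receiving oxygens carry a bond order of 0.24 for O2-H10 and a bond order of 0.47 for H11-O9.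

For H10 on O2, the optimised structures have O2-H10 of length 0.99 Å at the end of the path and O2-H10 at 1.40 Å in the transition state. The forecast of 1.20 Å for O2-H10 ended up 0.20 Å too short. H11 on O9 comes out with H11-O9 at 0.99 Å in the path's last minimum and H11-O9 at 1.19 Å at the saddle point. The forecast of 1.35 Å for H11-O9 ended up 0.16 Å too long. The potential stands in for ωB97M-V with def2-TZVPD. The energy of the saddle point was lowered by three tenths of a kcal/mol, to match DFT on steps of this kind. Zero-point energy is not part of the electronic energies, while a hydrogen moves in this step.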